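`O=[S:6]1(=O)[CH2:8][CH:5]=[C:9](c2ncco2)[CH2:7]1`

C8-S6 and C7-S6 are the bonds that have to break in `O=[S:6]1(=O)[CH2:8][CH:5]=[C:9](c2ncco2)[CH2:7]1>>O=[S:6]=O.c1coc([C:9]([CH:5]=[CH2:8])=[CH2:7])n1`. The step drawn here, read from left to right, is a cheletropic loss of sulfur dioxide from a 3-sulfolene to a diene. For the left side, the reactant `O=[S:6]1(=O)[CH2:8][CH:5]=[C:9](c2ncco2)[CH2:7]1` is a five-membered ring of one sulfur and four carbons. S6 carries two oxygens, each drawn with a double bond, and is bonded to C8 and C7, both methylene carbons. C8 is attached to C5, which bears one hydrogen and is joined by the ring's double bond to C9. C9 links on to C7 and carries the substituent: an oxazole ring, attached through its carbon between the ring oxygen and the ring nitrogen. On the right stand two separate molecules. One is sulfur dioxide, `O=[S:6]=O`, where S6 is bonded to its two oxygens alone. The other is the open-chain diene `[CH2:8]=[CH:5][C:9](=[CH2:7])c1ncco1`, with C8 and C7 as its methylene ends and C9 as the inner carbon that bears the oxazole ring. Nothing has to be made between atoms that start unbonded: no pair is joined on the right that was apart on the left. Note the changes along the carbon chain, though: C8-C5 rises to a double bond, C9-C7 rises to a double bond, and C5-C9 drops to a single bond. Electronic energies in the gas phase are used throughout; one set of geometries, optimised at B3LYP-D3(BJ)/def2-SVP, serves both levels; each reaction energy is taken between the separate, relaxed molecules of the two sides. This step's reaction energy reads 3.1 kcal/mol at B3LYP/def2-SVP and 9.3 kcal/mol at B3LYP-D3(BJ)/def2-SVP: a shift of +6.2 kcal/mol. In this class, with 493 steps counted, the same change of level shifts the reaction energy by +7.6 kcal/mol in the median, by +6.3 kcal/mol to +10.1 kcal/mol in eight of ten; among those counted, this step lies under that span. As to a further step of the class, the reaction energy at B3LYP-D3(BJ)/def2-SVP is estimated as the one at B3LYP/def2-SVP plus 7.6 kcal/mol, give or take 2.5 kcal/mol, that span's farthest reach from its median; the margin tells how well the one level can stand in for the other in this class, not how accurate either is. For this step the rule yields 3.1 kcal/mol plus 7.6 kcal/mol, that is 10.7 kcal/mol, where B3LYP-D3(BJ)/def2-SVP gives 9.3 kcal/mol, a gap of 1.4 kcal/mol, inside the margin; a step beyond the span's end nearer the median can still lie inside the margin, which is the span's longer side. This step's reaction energy is better taken from ωB97M-V/def2-TZVP, which on the same geometries gives +19.5 kcal/mol.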